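Look at the drawing with me: `COc1cccc(/[C:7]([CH:9]=[CH2:8])=[CH:1]/[CH:3]=[C:2]=O)c1>>COc1cccc([C:7]2=[CH:9][CH2:8][C:2](=O)[CH:3]=[CH:1]2)c1`. Which groups sit on or next to the reacting atoms? C2 is the ketene carbon: it carries the oxygen by a double bond and is joined by another double bond to C3, a carbon with one hydrogen. C8 is the end of a vinyl group, a carbon with two hydrogens, doubly bonded to C9. C9 stands on C7, and C7 carries an aryl ring with a methoxy group meta to C7. C7 also has a double bond to C1, and C1 is singly bonded to C3. As drawn, from left to right, this step is a six-electron ring closure of a dienylketene to a cyclohexa-2,4-dienone. Which atoms join? C2-C8 forms, and this new bond closes a ring of six carbons. What must happen to the other bonds? C3-C1 rises to a double bond. C7-C9 rises to a double bond as well. C2-C3 drops to a single bond, C1-C7 drops to a single bond, and C9-C8 drops to a single bond. And what do you find at the former ends of the chain? C2 is a ketone carbon, with its oxygen, C3 and C8 as neighbours. C8 is a methylene carbon standing between C2 and C9. Every structure stays as optimised in the gas phase; a solvent model changes the energy alone; each barrier stands above the minimum at the reactant end of the path; the barriers told here are electronic energies, all at B3LYP-D3(BJ)/def2-SVP. This step has a barrier of 6.8 kcal/mol in the gas phase and one of 6.4 kcal/mol in a conductor-like polarizable continuum model of acetonitrile; the shift with the change of medium is -0.4 kcal/mol. In the class as counted, 67 steps, the median shift of the barrier is -0.4 kcal/mol; eight of ten lie between -0.5 kcal/mol and -0.1 kcal/mol; this step belongs to those counted and lies within that span. If a further step of this class is in question, take 0.4 kcal/mol off its barrier in the gas phase to estimate the one in the conductor-like model of acetonitrile, in most cases within 0.3 kcal/mol (so far does the span reach from its median); such a margin leaves the continuum model's own error aside; more than half of the median shift is margin here (0.3 kcal/mol of 0.4 kcal/mol): the direction carries to a further step, the size much less so. Put to this step, the rule gives 6.8 kcal/mol less 0.4 kcal/mol, or 6.4 kcal/mol: to the tenth the barrier computed in the conductor-like model of acetonitrile; had nothing been taken off, 0.4 kcal/mol would lie between the two.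

How often such an estimate holds was counted on some computed cases of the class; for further cases it may hold less often.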